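Start from the drawing of the reactant, `C=[C:4](C/[C:5](N)=[CH:8]\N)[CH:2]=O`. C4 is an alkene carbon: it carries a double-bonded methylene end, the formyl carbon C2, and a methylene group that links it to C5. C5 bears an amino group and is double-bonded to C8, which has an amino group of its own and one hydrogen. C2 is the aldehyde carbon.

Now the product, `C=[C:4]1C[C:5]1(N)[CH:8](N)[CH:2]=O`. C4 and C5 are joined, and with the methylene group between them they make a three-membered ring. The formyl group has moved: C2 now sits on C8. Reading off the bonds: C5-C4 forms, C2-C8 forms, C4-C2 breaks, and C5-C8 drops to a single bond. The four reacting atoms C4, C5, C8 and C2 form a ring of four atoms at the saddle point. The methylene end on C4 stays a double bond in both drawings.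

Convention for my numbers: unless something else is named, an energy here is an electronic energy at B3LYP-D3(BJ)/def2-SVP in the gas phase, and a barrier is counted from the minimum at the reactant end of the path. The saddle point and the minima on both sides were optimised at that level, and every other level is a single point on those structures.

Questions for later reading. How much does the barrier move when the level changes? Which way does each shift go?

Shifts, one level after another. Dropping the dispersion term and keeping the basis set: in electronic energy in the gas phase, the change from B3LYP-D3(BJ)/def2-SVP to B3LYP/def2-SVP//B3LYP-D3(BJ)/def2-SVP moves the barrier, counted from the minimum at the reactant end of the path, by 0.1 kcal/mol, which counts as about the same. Going to the next level: in electronic energy in the gas phase, the change from B3LYP-D3(BJ)/def2-SVP to M06-2X/def2-TZVP//B3LYP-D3(BJ)/def2-SVP moves the barrier, counted from the minimum at the reactant end of the path, by 0.4 kcal/mol, which counts as about the same. For the remaining level, in electronic energy in the gas phase, the change from B3LYP-D3(BJ)/def2-SVP to ωB97M-V/def2-TZVP//B3LYP-D3(BJ)/def2-SVP lowers the barrier, counted from the minimum at the reactant end of the path, by 1.4 kcal/mol.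

Then the barriers themselves, same order of levels. The calculation gives this: keeping the structures of the saddle point and of the minima on both sides as B3LYP-D3(BJ)/def2-SVP gave them, the barrier in electronic energy above the minimum at the reactant end of the path in the gas phase is 66.8 kcal/mol at B3LYP-D3(BJ)/def2-SVP, 66.8 kcal/mol at B3LYP/def2-SVP, 66.4 kcal/mol at M06-2X/def2-TZVP and 65.5 kcal/mol at ωB97M-V/def2-TZVP.

Reaction energies get their own paragraph. At the geometry's own level the calculation gives a reaction energy in electronic energy between the minima at the two ends of the path at B3LYP-D3(BJ)/def2-SVP in the gas phase that comes to 29.9 kcal/mol. Next comes a reaction energy in electronic energy between the minima at the two ends of the path at B3LYP/def2-SVP//B3LYP-D3(BJ)/def2-SVP in the gas phase that comes to 29.7 kcal/mol. Then the calculation gives a reaction energy in electronic energy between the minima at the two ends of the path at M06-2X/def2-TZVP//B3LYP-D3(BJ)/def2-SVP in the gas phase that comes to 24.4 kcal/mol. The remaining entry is a reaction energy in electronic energy between the minima at the two ends of the path at ωB97M-V/def2-TZVP//B3LYP-D3(BJ)/def2-SVP in the gas phase that comes to 24.8 kcal/mol.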